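The forecaster could see the two drawn structures, the list of bonds that change, the method and the medium; it could see no energy, no length and no bond order from the calculation. The reactant is `[H]/[N:5]=[C:3](\C)[O:9][N:7]=C` and the product is `C=[N:7][NH:5][C:3](C)=[O:9]`. In the reactant, C3 carries a methyl group, a double bond to N5 and a single bond to O9. O9 is bonded in turn to N7, and N7 is doubly bonded to a terminal methylene carbon. N5 carries one hydrogen. In the product the same methylene-imino nitrogen N7 sits on N5, and O9 is the oxygen of a carbonyl group on C3. Read off the drawings, N7-N5 forms and O9-N7 breaks, while C3-O9 rises to a double bond and C3-N5 drops to a single bond. The reacting atoms N5, C3, O9 and N7 close a ring of four atoms at the transition state, so the group on N7 moves from one end of the three-atom unit N5, C3, O9 to the other.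

From these structures the forecaster reasoned that the small ring would make the shift costly. It reasoned further that a lone pair on N7 could bind N5 while the old bond to O9 is given up through another orbital, and that this should soften the cost of the four-centre arrangement. The forecaster judged the nitrogen-oxygen single bond to be weak and easy to stretch, which it thought would take the barrier down further. The forecaster expected the gain of a carbonyl group to make the step release energy. Weighing these points, the forecaster expected a barrier above that of an ordinary sigmatropic shift through a wider ring but below that of an all-carbon shift of the same kind. For the geometry, the forecaster pictured N7 roughly midway between its old and its new partner, with the breaking bond stretched and the forming bond still long. It reasoned that the energy release would pull the saddle point toward the reactant, while the constraints of the ring should keep it near the middle. The forecaster concluded that the transition state would be central.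

The calculation starts with the geometry. The bond to be given up begins as an O9-N7 distance of 1.39 Å at the reactant end of the path. The optimised saddle point shows an O9-N7 distance of 2.03 Å at the transition state. For this breaking bond, the forecast of 1.85 Å for O9-N7 is 0.18 Å shorter than the calculated value. The new contact is found as an N7-N5 distance of 2.11 Å, and the path ends with an N7-N5 distance of 1.36 Å at the product end of the path. The blind forecast of 1.90 Å for N7-N5 at the transition state is 0.21 Å shorter than the calculated value.

How far have the bonds come at that point? A convention is needed here: bond orders are Wiberg bond orders in the IAO basis and charges are IAO charges, at B3LYP-D3(BJ)/def2-SVP. The ring at the saddle point contains N7-N5 with a bond order of 0.42 at the transition state and O9-N7 with a bond order of 0.41. The two bonds to C3 appear as C3-O9 with a bond order of 1.38 and C3-N5 with a bond order of 1.55. Expressed as progress, N7-N5 has made 38% of its change in bond order, and O9-N7 has made 59% of its change in bond order. In the computed bond orders, the two forming and breaking bonds have made 48% of their change in bond order on average. On the place of the saddle point along the path, the blind forecast that the transition state would be central holds: this is a central transition state.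

The charges describe the same atoms. O9 carries -0.26 e on O9 at the reactant end of the path and -0.41 e on O9 at the transition state. The migrating nitrogen has -0.06 e on N7 at the reactant end of the path and -0.03 e on N7 at the transition state.

The energies come next, and their convention is stated once: unless something else is named, an energy here is an electronic energy at ωB97M-V/def2-TZVP on geometries from B3LYP-D3(BJ)/def2-SVP in the gas phase, and a barrier is counted from the minimum at the reactant end of the path. The two ends of the path are separated by a -28.3 kcal/mol reaction energy in electronic energy between the minima at the two ends of the path at ωB97M-V/def2-TZVP//B3LYP-D3(BJ)/def2-SVP in the gas phase. The height of the saddle point depends on the functional. The geometry method itself yields a barrier in electronic energy above the minimum at the reactant end of the path at B3LYP-D3(BJ)/def2-SVP in the gas phase that comes to 42.7 kcal/mol. A second functional returns a barrier in electronic energy above the minimum at the reactant end of the path at M06-2X/def2-TZVP//B3LYP-D3(BJ)/def2-SVP in the gas phase that comes to 54.0 kcal/mol. The reference method of this text arrives at a barrier in electronic energy above the minimum at the reactant end of the path at ωB97M-V/def2-TZVP//B3LYP-D3(BJ)/def2-SVP in the gas phase that comes to 49.6 kcal/mol. Set against this number, the blind forecast of 38.0 kcal/mol for the barrier in electronic energy above the minimum at the reactant end of the path at ωB97M-V/def2-TZVP//B3LYP-D3(BJ)/def2-SVP in the gas phase lies 11.6 kcal/mol under the calculated value.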